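What does the step `[N-:4]=[N+:5]=[O:9].C[C:1](C)=[CH:6]C=O>>C[C:1]1(C)[O:9][N:5]=[N:4][C@H:6]1C=O` do to its bonds, and where does it stand within its class? The step drawn here, read from left to right, is a 1,3-dipolar cycloaddition of nitrous oxide to an alkene. The bonds to be made are O9-C1 and N4-C6, and no bond breaks outright as drawn. O9-N5 drops to a single bond. C1-C6 drops to a single bond. On the left stand nitrous oxide, `[N-:4]=[N+:5]=[O:9]`, an open chain of N4, N5 and O9 with N5 in the middle, a formal negative charge on N4 and a formal positive charge on N5, and the alkene `C[C:1](C)=[CH:6]C=O`. On the right stands one molecule, `C[C:1]1(C)[O:9][N:5]=[N:4][C@H:6]1C=O`, a five-membered ring running through C1, O9, N5, N4 and C6, with no formal charge on any atom. The new O9-C1 bond stands on the carbon bearing two methyl groups. The new N4-C6 bond stands on the carbon bearing one hydrogen and the aldehyde group. C6 is a stereocentre in the product, drawn as one enantiomer.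

Only the level of the energy changes: the geometries are those of B3LYP-D3(BJ)/def2-SVP; a reaction energy is the difference between the separate, relaxed molecules of the two sides; the energies are electronic, in the gas phase. At B3LYP-D3(BJ)/def2-SVP this step's reaction energy is -1.7 kcal/mol; at ωB97M-V/def2-TZVP it is -8.9 kcal/mol, a shift of -7.2 kcal/mol. Over 152 counted steps of this class, the shift has a median of -5.0 kcal/mol, eight of ten from -6.2 kcal/mol to -3.9 kcal/mol; this step, one of those counted, lies under that span. With a further step of this class in hand, take 5.0 kcal/mol off the value at B3LYP-D3(BJ)/def2-SVP, and the result estimates its reaction energy at ωB97M-V/def2-TZVP; the margin is 1.2 kcal/mol (how far the span above reaches from its median); what the margin covers is the shift's spread among the counted steps, not the error of either level. Worked on this step, -1.7 kcal/mol less 5.0 kcal/mol makes -6.7 kcal/mol, where ωB97M-V/def2-TZVP gives -8.9 kcal/mol; 2.2 kcal/mol apart, outside the margin.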